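`C=C/[CH:2]=[N+:1](/C)[CH2-:5].C/[CH:3]=[CH:7]\OC(F)(F)F`

What does exchanging the trifluoromethoxy group on C7 for a trifluoromethyl group do to the barrier and the transition state of this cycloaddition?

The single change sits on one alkene carbon: C7 carries its fluorinated group through an oxygen atom in the trifluoromethoxy member and through a carbon atom in the trifluoromethyl member. The dipole and the rest of the alkene stay identical. The trifluoromethoxy member is drawn as `C=C/[CH:2]=[N+:1](/C)[CH2-:5].C/[CH:3]=[CH:7]\OC(F)(F)F>>C=C[C@H:2]1[N:1](C)[CH2:5][C@H:7](OC(F)(F)F)[C@@H:3]1C`, and the trifluoromethyl member as `C=C/[CH:2]=[N+:1](/C)[CH2-:5].C/[CH:3]=[CH:7]\C(F)(F)F>>C=C[C@H:2]1[N:1](C)[CH2:5][C@H:7](C(F)(F)F)[C@@H:3]1C`. Reading the drawings, C2-C3 forms and C5-C7 forms, and these two new bonds close a five-membered ring of N1, C2, C3, C7 and C5. C3-C7 drops to a single bond, and C2-N1 drops to a single bond. The varied group stands directly on C7, a reacting atom that receives a new bond. C3, the alkene carbon with the methyl group, is its neighbour and receives the other new bond.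

Three questions are open. How high is the barrier in each member? Which of the two new bonds answers to the change at the transition state, and how far? Where does each step end?

For the energies, the level is ωB97M-V/def2-TZVP//B3LYP-D3(BJ)/def2-SVP in the gas phase, the energies are given in electronic energy and a barrier is counted from the separated molecules, unless something else is named. Turning to the barrier itself, from the trifluoromethoxy member to the trifluoromethyl member the barrier in electronic energy above the separated molecules at ωB97M-V/def2-TZVP//B3LYP-D3(BJ)/def2-SVP in the gas phase goes down by 5.4 kcal/mol, from 3.1 kcal/mol to -2.3 kcal/mol.

Now the transition state of each member, bond by bond. For the progress of a bond, bond orders are Wiberg bond orders in the IAO basis, at B3LYP-D3(BJ)/def2-SVP. The group stands on C7. The bond to ask about now is C5-C7, the new bond at this carbon. At the saddle point, C5-C7 at the transition state of the trifluoromethyl member, 2.38 Å, is longer than that bond at the transition state of the trifluoromethoxy member, 2.27 Å. Turning to bond order, the share of its change in bond order that C5-C7 has made at the transition state of the trifluoromethyl member, 25%, is smaller than that at the transition state of the trifluoromethoxy member, 32%.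

Then comes C2-C3, one atom removed from the substituted carbon. In length, C2-C3 at the transition state of the trifluoromethoxy member, 2.52 Å, is longer than that bond at the transition state of the trifluoromethyl member, 2.46 Å. In bond order, the share of its change in bond order that C2-C3 has made at the transition state of the trifluoromethoxy member, 24%, and that at the transition state of the trifluoromethyl member, 24%, are about the same.

Each member's two new bonds can also be set against each other. Inside the trifluoromethoxy member, C5-C7 at the transition state of the trifluoromethoxy member, 2.27 Å, is shorter than C2-C3, 2.52 Å. Inside the trifluoromethyl member, C5-C7 at the transition state of the trifluoromethyl member, 2.38 Å, is shorter than C2-C3, 2.46 Å. By bond order, at the transition state of the trifluoromethyl member, C5-C7 and C2-C3 are about equally far along. Placed on the whole path, the transition state is early in both members.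

At the end of the path, the reaction energy in electronic energy between the separate, relaxed molecules of the two sides at ωB97M-V/def2-TZVP//B3LYP-D3(BJ)/def2-SVP in the gas phase for the trifluoromethyl member, -71.7 kcal/mol, is lower than that for the trifluoromethoxy member, -70.0 kcal/mol. For a second set of barriers, the barrier in electronic energy above the separated molecules at B3LYP-D3(BJ)/def2-SVP in the gas phase for the trifluoromethyl member, -5.8 kcal/mol, is lower than that for the trifluoromethoxy member, 0.2 kcal/mol.

Does the C5-C7 distance at the transition state go along with the barrier in this pair?

In this pair the lower barrier in electronic energy above the separated molecules at ωB97M-V/def2-TZVP//B3LYP-D3(BJ)/def2-SVP in the gas phase goes with the longer C5-C7 distance at the transition state.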